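`N#Cc1cccc(/[CH:3]=[CH:9]/[O:4][CH2:8][C:2]#[CH:7])c1>>N#Cc1cccc([C@@H:3]([CH:7]=[C:2]=[CH2:8])[CH:9]=[O:4])c1`

`CCOC(=O)/[CH:3]=[CH:9]/[O:4][CH2:8][C:2]#[CH:7]>>CCOC(=O)[C@H:3]([CH:7]=[C:2]=[CH2:8])[CH:9]=[O:4]`

Each of the two reactions drawn here, read from left to right, is a propargyl Claisen-type [3,3]-sigmatropic rearrangement to an allene.

Same in both: a chain of six atoms, C3, C9, O4, C8, C2, C7. C3 and C9 share a carbon-carbon double bond, O4 links C9 to the methylene carbon C8, and C8 carries the alkyne made of C2 and C7, with C7 as the terminal carbon bearing one hydrogen. So each reactant is an enol ether with a propargyl group on oxygen. In both reactions C3-C7 forms and O4-C8 breaks. In the same step C9-O4 rises to a double bond, C8-C2 rises to a double bond, C3-C9 drops to a single bond and C2-C7 drops to a double bond.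

The one group changed is the one on C3, so it sits directly on an atom that gains a bond. In the 3-cyanophenyl member it is a benzene ring joined to C3 through a ring carbon, with a cyano group in the meta position. In the ethoxycarbonyl member it is an ester group, joined to C3 through its carbonyl carbon. In each product C3 carries one hydrogen, that same group, an aldehyde made of C9 and O4, and an allene running C7, C2, C8, with C8 as its methylene end.

No structure is optimised anew in the solvent model: the geometries are the gas-phase ones; no lower barrier is named where the two lie within 1.0 kcal/mol; both members' barriers are counted from the reactant at its lowest located minimum; every barrier below is an electronic energy at B3LYP-D3(BJ)/def2-SVP.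

For the 3-cyanophenyl member the barrier in the gas phase is 27.1 kcal/mol, for the ethoxycarbonyl member it is 30.2 kcal/mol: the two lie 3.1 kcal/mol apart, and the 3-cyanophenyl member has the lower barrier.

The barriers in a conductor-like polarizable continuum model of acetonitrile are 28.0 kcal/mol for the 3-cyanophenyl member and 30.6 kcal/mol for the ethoxycarbonyl member: the 3-cyanophenyl member has the lower barrier, by 2.6 kcal/mol.

From the gas phase to the conductor-like model of acetonitrile the 3-cyanophenyl member's barrier moves by +0.9 kcal/mol and the ethoxycarbonyl member's by +0.4 kcal/mol: the gap (the ethoxycarbonyl member's barrier less the 3-cyanophenyl member's) goes from +3.1 kcal/mol to +2.6 kcal/mol and so moves by 0.5 kcal/mol.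

Over 79 counted pairs, made of 54 reactions of this class, the sizes of the moves have these medians: 0.5 kcal/mol for a barrier, 0.4 kcal/mol for a gap; for eight of ten gaps the move is 0.7 kcal/mol or less; counted over the 64 pairs whose gap is called in the gas phase: the same order in the conductor-like model of acetonitrile in 62, the other order in none, too close to call in 2; this pair is among those counted.

As for a further pair of this class, what the gap is in the gas phase serves as the estimate in the conductor-like model of acetonitrile, and eight of ten stay within 0.7 kcal/mol of that; a barrier by itself moves by 0.5 kcal/mol in the median, more than a gap (0.4 kcal/mol) but less than twice as far; the 0.7 kcal/mol comes from the spread of the gaps' moves and says nothing of the error of the continuum model.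

For this pair the gap's move is 0.5 kcal/mol: within the 0.7 kcal/mol that covers eight cases of ten; the pair's order holds: the 3-cyanophenyl member has the lower barrier in the gas phase and in the conductor-like model of acetonitrile.

How often such an estimate holds was counted on some computed cases of the class; for further cases it may hold less often.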